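Student: How high is the barrier for this step, and how much does that number depend on the level of theory?

Tutor: Start with the drawing: `O=[S:3]1(=O)[CH2:1][CH:5]=[CH:10][CH:2]=[C:7](c2ccccc2Cl)[CH2:6]1>>O=[S:3]=O.Clc1ccccc1[C:7](/[CH:2]=[CH:10]\[CH:5]=[CH2:1])=[CH2:6]`. On the left stands a seven-membered ring. S3 carries two oxygens and has a methylene carbon on each side, C1 and C6. C1 is bonded to C5, and C5 is double-bonded to C10. C6 is bonded to C7, which bears the chlorophenyl group, with its chlorine ortho on the aryl ring, and C7 is double-bonded to C2. C10 and C2 are joined by a single bond. On the right, the sulfur has left with its two oxygens, and an open chain of six carbons remains. C1-S3 and C6-S3 break. C1-C5 rises to a double bond, and so do C10-C2 and C7-C6. C5-C10 and C2-C7 each drop to a single bond.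

As drawn, from left to right, this step is a cheletropic loss of sulfur dioxide from a 2,7-dihydrothiepine 1,1-dioxide to a hexa-1,3,5-triene whose middle double bond is cis along the chain.

Two questions are open. What does each other level do to the barrier, and what does the barrier come to at each of them? The saddle point and the minima on both sides were optimised at B3LYP-D3(BJ)/def2-SVP, and every other level is a single point on those geometries. The level is B3LYP-D3(BJ)/def2-SVP in the gas phase and the energies are given in electronic energy, unless something else is named; a barrier is counted from the reactant at its lowest located minimum.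

Take the shifts one at a time, beginning with the dispersion term. At B3LYP-D3(BJ)/def2-SVP, in electronic energy, the D3(BJ) dispersion term moves the barrier, counted from the reactant at its lowest located minimum, by 0.2 kcal/mol, which counts as about the same. Next, the basis set is the one thing that differs: in electronic energy in the gas phase, the change from B3LYP-D3(BJ)/def2-SVP to B3LYP-D3(BJ)/def2-TZVP//B3LYP-D3(BJ)/def2-SVP raises the barrier, counted from the reactant at its lowest located minimum, by 5.6 kcal/mol. Then functional and basis set both differ: in electronic energy in the gas phase, the change from B3LYP-D3(BJ)/def2-SVP to M06-2X/6-311+G(d,p)//B3LYP-D3(BJ)/def2-SVP raises the barrier, counted from the reactant at its lowest located minimum, by 11.0 kcal/mol. Two levels remain. For the first of them, in electronic energy in the gas phase, the change from B3LYP-D3(BJ)/def2-SVP to ωB97M-V/def2-TZVP//B3LYP-D3(BJ)/def2-SVP raises the barrier, counted from the reactant at its lowest located minimum, by 17.5 kcal/mol. For the second, in electronic energy in the gas phase, the change from B3LYP-D3(BJ)/def2-SVP to ωB97X-D/def2-TZVP//B3LYP-D3(BJ)/def2-SVP raises the barrier, counted from the reactant at its lowest located minimum, by 16.6 kcal/mol.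

And the barriers themselves, level by level? The barrier in electronic energy above the reactant at its lowest located minimum in the gas phase, always with the saddle point and the minima on both sides as optimised at B3LYP-D3(BJ)/def2-SVP, comes to 19.3 kcal/mol at B3LYP-D3(BJ)/def2-SVP, 19.1 kcal/mol at B3LYP/def2-SVP, 24.9 kcal/mol at B3LYP-D3(BJ)/def2-TZVP, 30.3 kcal/mol at M06-2X/6-311+G(d,p), 36.8 kcal/mol at ωB97M-V/def2-TZVP and 35.9 kcal/mol at ωB97X-D/def2-TZVP.

Now the reaction energies, in the same order of levels. The series starts from a reaction energy of 14.4 kcal/mol in electronic energy between the separate, relaxed molecules of the two sides at B3LYP-D3(BJ)/def2-SVP in the gas phase, and next stands a reaction energy of 6.2 kcal/mol in electronic energy between the separate, relaxed molecules of the two sides at B3LYP/def2-SVP//B3LYP-D3(BJ)/def2-SVP in the gas phase. Then comes a reaction energy of 17.7 kcal/mol in electronic energy between the separate, relaxed molecules of the two sides at B3LYP-D3(BJ)/def2-TZVP//B3LYP-D3(BJ)/def2-SVP in the gas phase. After that comes a reaction energy of 19.5 kcal/mol in electronic energy between the separate, relaxed molecules of the two sides at M06-2X/6-311+G(d,p)//B3LYP-D3(BJ)/def2-SVP in the gas phase. The calculation closes the series with a reaction energy of 22.3 kcal/mol in electronic energy between the separate, relaxed molecules of the two sides at ωB97M-V/def2-TZVP//B3LYP-D3(BJ)/def2-SVP in the gas phase and a reaction energy of 21.6 kcal/mol in electronic energy between the separate, relaxed molecules of the two sides at ωB97X-D/def2-TZVP//B3LYP-D3(BJ)/def2-SVP in the gas phase.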